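`C[c:7]1[n:8][n:2][cH:6][n:3][n:10]1.CCC[CH:9]=[CH2:4]>>CCC[C@@H:9]1[C@:7]2(C)[N:8]=[N:2][C@@H:6]([N:3]=[N:10]2)[CH2:4]1`

`C[c:7]1[n:8][n:2][cH:6][n:3][n:10]1.C1CC1[CH:9]=[CH2:4]>>C[C@@:7]12[N:8]=[N:2][C@@H:6]([N:3]=[N:10]1)[CH2:4][C@H:9]2C1CC1`

Each of the two reactions drawn here, read from left to right, is a Diels-Alder reaction of an azine with an alkene or allene.

One change separates the two structures: the group on C9. The propyl member has an open propyl chain there; the cyclopropyl member has a cyclopropyl ring, tied to C9 through one of its three ring carbons. Everything else is common to both. The azine is a methyl tetrazine, a six-membered ring of four nitrogens and two carbons: C7 carries the methyl group, C6 a hydrogen, and C7 and C6 face each other across the ring. The alkene is pentene in the propyl member and vinylcyclopropane in the cyclopropyl member, with C9 double-bonded to the terminal methylene carbon C4 in each. Two bonds form: C7-C9 and C6-C4. No pair of atoms comes apart. C9-C4 drops to a single bond. N8-N2 and N10-N3 each rise to a double bond, while C7-N8, C7-N10, N2-C6 and N3-C6 each drop to a single bond. Note for later: the varied group sits directly on a reacting atom, C9. Each product is a bicycle with bridgeheads C7, bearing the methyl group, and C6, bearing hydrogen. Three two-atom bridges link them: N8-N2, N10-N3 and C9-C4.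

The energies at both levels rest on the geometries optimised at B3LYP-D3(BJ)/def2-SVP; a gap is called only where it is larger than 1.0 kcal/mol; the numbers compared are electronic energies in the gas phase; a barrier means, for both members, the height above the separated molecules.

The propyl member's barrier stands at 18.8 kcal/mol and the cyclopropyl member's at 20.3 kcal/mol at B3LYP/def2-SVP; the propyl member's is the lower by 1.5 kcal/mol.

The propyl member comes to a barrier of 9.2 kcal/mol at B3LYP-D3(BJ)/def2-SVP, the cyclopropyl member to one of 10.0 kcal/mol; the gap, 0.8 kcal/mol, is too close to call.

The barriers move by -9.6 kcal/mol for the propyl member and by -10.3 kcal/mol for the cyclopropyl member between B3LYP/def2-SVP and B3LYP-D3(BJ)/def2-SVP; the cyclopropyl member's barrier less the propyl member's makes a gap of +1.5 kcal/mol before the change and of +0.8 kcal/mol after, a move of 0.7 kcal/mol.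

For the 319 pairs counted in this class, which 277 reactions make up, barriers move by 10.9 kcal/mol in the median, gaps by 0.9 kcal/mol, each taken without its sign; in eight of ten pairs the gap moves by 2.1 kcal/mol at most; where the gap is called at B3LYP/def2-SVP, in 210 pairs, the order holds at B3LYP-D3(BJ)/def2-SVP in 143, turns in 3 and is too close to call in 64; the class's count takes in this pair too.

If a further pair of this class is in question, the gap at B3LYP/def2-SVP stands for the gap at B3LYP-D3(BJ)/def2-SVP, give or take 2.1 kcal/mol in eight cases of ten; the barriers themselves move at least twice as far: 10.9 kcal/mol in the median against 0.9 kcal/mol; what is counted is what the change of level does to a pair's gap, not the error of either level.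

This pair's own move of the gap, 0.7 kcal/mol, lies within the 2.1 kcal/mol that covers eight cases of ten; the propyl member has the lower barrier at B3LYP/def2-SVP; at B3LYP-D3(BJ)/def2-SVP the two are too close to call.

How often such an estimate holds was counted on some computed cases of the class; for further cases it may hold less often.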